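What changes at each atom when this alcohol meets this imine?

Take the drawing first, and look at what sits on the reacting atoms in `C[CH2:4][OH:1].C/[N:8]=[CH:9]/C1CC1>>C[CH:4]=[O:1].C[NH:8][CH2:9]C1CC1`. As drawn, from left to right, this step is an uncatalysed transfer of two hydrogens from an alcohol to an imine. In the alcohol `C[CH2:4][OH:1]`, C4 carries a methyl group, an unnamed hydrogen, H4 and O1, and O1 carries H1. In the imine `C/[N:8]=[CH:9]/C1CC1`, N8 carries a methyl group and is double-bonded to C9, which carries a cyclopropyl group and one hydrogen. H4 passes from C4 to C9: H4-C4 breaks and H4-C9 forms. H1 passes from O1 to N8: O1-H1 breaks and H1-N8 forms. C4-O1 rises to a double bond, giving the aldehyde `CC=O`. C9-N8 drops to a single bond, giving the amine `C[NH:8][CH2:9]C1CC1`, in which C9 is a methylene between N8 and the cyclopropyl group.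

The structures are the gas-phase ones throughout, and a solvent model is laid on them in single-point calculations; all barriers rest on electronic energies from B3LYP-D3(BJ)/def2-SVP; the zero of every barrier is the separated molecules. The barrier of this step is 20.0 kcal/mol in the gas phase, 20.5 kcal/mol in a conductor-like polarizable continuum model of toluene; that makes a shift of +0.5 kcal/mol. Among the steps counted for the class, 167 in all, the shift of the barrier has +0.8 kcal/mol as its median and +0.4 kcal/mol to +1.1 kcal/mol as the span of eight in ten; this step is one of the counted; it lies within that span. When a further step of the class is taken up, its barrier in the gas phase plus 0.8 kcal/mol stands for the one in the conductor-like model of toluene; the margin that goes with the estimate is 0.4 kcal/mol (so far does the span reach from its median); what the margin covers is the shift's spread among the counted steps, not a model's error. Carried out on this step, the rule gives 20.0 kcal/mol plus 0.8 kcal/mol, that is 20.8 kcal/mol; the barrier computed in the conductor-like model of toluene is 20.5 kcal/mol, so that 0.3 kcal/mol lies between the two, inside the margin; the barrier in the gas phase, left as it is, lies 0.5 kcal/mol from the value computed in the conductor-like model of toluene. B3LYP-D3(BJ)/def2-SVP puts this step's gas-phase barrier too low: on the same geometries ωB97M-V/def2-TZVP gives 30.1 kcal/mol.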